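A: The bonds at stake in `c1ccc([C:2]2=[CH:9][C@H:4]3O[C@@H:7]2[CH:5]=[CH:3]3)nc1>>o1[cH:7][cH:5][cH:3][cH:4]1.c1ccc([C:2]#[CH:9])nc1` are two that break, C7-C2 and C4-C9, and none forms.

B: Read the reactant for me. What is joined to what?

A: The reactant `[CH:3]1=[CH:5][C@H:7]2O[C@@H:4]1[CH:9]=[C:2]2c1ccccn1` is a bridged bicycle. C4 and C7 are the bridgeheads, and a single oxygen links them. Two carbon bridges also run between them: C3 and C5 on one side, C9 and C2 on the other. Each of these bridges holds a double bond, C5-C3 on the one and C9-C2 on the other.

B: Where is the substituent?

A: The pyridine ring hangs on C2, through the ring carbon next to its nitrogen. C9 bears one hydrogen.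

B: Count the rings for me.

A: The oxygen closes two five-membered rings, one through C3 and C5, the other through C9 and C2. The six carbons C4, C3, C5, C7, C2 and C9 form a six-membered ring.

B: Cut C7-C2 and C4-C9, then. What comes away?

A: The pair C2 and C9 comes away with the pyridine ring, as `[CH:9]#[C:2]c1ccccn1`. C9-C2 rises to a triple bond.

B: And what stays behind?

A: The oxygen stays with C4, C3, C5 and C7 in a five-membered ring, and that is furan, `[cH:3]1[cH:5][cH:7]o[cH:4]1`. C7-C5 rises to a double bond, C3-C4 rises to a double bond, and C5-C3 drops to a single bond.

B: What of the carbon-oxygen bonds of the bridge, and the hydrogens?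

A: Both carbon-oxygen bonds stay, and the bridging oxygen becomes the ring oxygen of furan. C3, C4, C5 and C7 each carry one hydrogen on both sides of the arrow.

B: One reactant, two products. What barrier stands between them?

A: No structure was relaxed in a solvent: each number there rests on single points at the gas-phase geometries and is set against the gas phase; energies are electronic, at B3LYP-D3(BJ)/def2-SVP, the barrier counted from the minimum at the reactant end of the path; 0.5 kcal/mol or less counts as about the same.

B: Both bonds to cut end on a bridgehead, C7 and C4.

A: The calculation finds a barrier of 35.9 kcal/mol in the gas phase.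

B: Acetonitrile raises the barrier by 1.2 kcal/mol in the conductor-like model and raises it by 1.9 kcal/mol in SMD.

A: Toluene raises the barrier by 0.7 kcal/mol in the conductor-like model and raises it by 1.5 kcal/mol in SMD.

B: In the conductor-like model the barrier comes out about the same in acetonitrile and in toluene: 0.5 kcal/mol apart.

A: The charges are IAO charges.

B: The labelled atoms are the bridgeheads C4 and C7, the bridge carbons C3 and C5, and C2 and C9, and at them C7-C2 and C4-C9 break, C9-C2 rises to a triple bond, C7-C5 and C3-C4 rise to double bonds, and C5-C3 drops to a single bond.

A: The labelled atoms bear 0.12 e more charge, whatever its sign, at the transition state than at the reactant end of the path.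

B: In every 100 steps computed alike whose labelled atoms bear over 0.10 e more charge, signs aside, at the transition state, acetonitrile in the conductor-like model lowers the barrier in 64, raises it in 15 and leaves it about the same in 21: this step belongs to the 15 with the higher barrier; in SMD acetonitrile raises this step's barrier.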